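A: Read the structure `CCO[C:5](=[CH2:2])[CH2:8][O:9][C:7](OC)=[CH2:6]` as drawn. C5 carries an ethoxy group and a terminal methylene, C2. C5 is joined through the methylene C8 to O9. O9 sits on C7, which bears a methoxy group and a second terminal methylene, C6.

B: Which bonds change on the way to `CCO[C:5]([CH2:2][CH2:6][C:7](OC)=[O:9])=[CH2:8]`?

A: C6-C2 forms and O9-C8 breaks. C7-O9 rises to a double bond, C8-C5 rises to a double bond, C6-C7 drops to a single bond and C5-C2 drops to a single bond. The reacting atoms form a ring of six atoms at the transition state, in the boat shape.

B: What would one expect from the structures alone?

A: The forecaster reasoned that the methoxy group on C7 should ease the climb and that the ester carbonyl in the product should make the step strongly downhill. It thought that the ethoxy group on C5 would change the energy balance little. The forecaster argued that the boat should cost extra energy against a chair.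

B: Then fix the convention.

A: Here energies are given in electronic energy at ωB97M-V/def2-TZVP//B3LYP-D3(BJ)/def2-SVP in the gas phase, unless something else is named, and a barrier is counted from the reactant at its lowest located minimum. The saddle point stands as a 30.8 kcal/mol barrier in electronic energy above the reactant at its lowest located minimum at ωB97M-V/def2-TZVP//B3LYP-D3(BJ)/def2-SVP in the gas phase.

B: And against that number?

A: The blind forecast of 29.0 kcal/mol for the barrier in electronic energy above the reactant at its lowest located minimum at ωB97M-V/def2-TZVP//B3LYP-D3(BJ)/def2-SVP in the gas phase was 1.8 kcal/mol too low, which counts as a hit.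

B: The starting point of the count?

A: Counting from the other starting point, the calculation finds a 29.3 kcal/mol barrier in electronic energy above the minimum at the reactant end of the path at ωB97M-V/def2-TZVP//B3LYP-D3(BJ)/def2-SVP in the gas phase.

B: Now the same geometries at other levels.

A: Side by side, on the geometries optimised at B3LYP-D3(BJ)/def2-SVP, the saddle point's and those of the minima on both sides, the barrier in electronic energy above the reactant at its lowest located minimum in the gas phase comes to 23.7 kcal/mol at B3LYP-D3(BJ)/def2-SVP, 23.0 kcal/mol at B3LYP-D3(BJ)/def2-TZVP, 31.3 kcal/mol at M06-2X/6-31G(d), 27.7 kcal/mol at PBE0-D3(BJ)/def2-SVP and 30.8 kcal/mol at ωB97M-V/def2-TZVP. Against the geometry's own level, going from B3LYP-D3(BJ)/def2-SVP to M06-2X/6-31G(d)//B3LYP-D3(BJ)/def2-SVP, in electronic energy in the gas phase, raises the barrier, counted from the reactant at its lowest located minimum, by 7.5 kcal/mol. Likewise, going from B3LYP-D3(BJ)/def2-SVP to PBE0-D3(BJ)/def2-SVP//B3LYP-D3(BJ)/def2-SVP, in electronic energy in the gas phase, raises the barrier, counted from the reactant at its lowest located minimum, by 4.0 kcal/mol. For the change of basis set, going from B3LYP-D3(BJ)/def2-SVP to B3LYP-D3(BJ)/def2-TZVP//B3LYP-D3(BJ)/def2-SVP, in electronic energy in the gas phase, moves the barrier, counted from the reactant at its lowest located minimum, by 0.7 kcal/mol, which counts as about the same.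

B: Solvent models?

A: For acetonitrile, going from the gas phase to the SMD (solvation model based on density) continuum model of acetonitrile at B3LYP-D3(BJ)/def2-SVP, in electronic energy, moves the barrier, counted from the reactant at its lowest located minimum, by 0.1 kcal/mol, which counts as about the same. For toluene, going from the gas phase to the SMD (solvation model based on density) continuum model of toluene at B3LYP-D3(BJ)/def2-SVP, in electronic energy, moves the barrier, counted from the reactant at its lowest located minimum, by 0.1 kcal/mol, which counts as about the same.

B: That leaves the energy of the whole step.

A: The two sides are separated by a -37.9 kcal/mol reaction energy in electronic energy between the separate, relaxed molecules of the two sides at ωB97M-V/def2-TZVP//B3LYP-D3(BJ)/def2-SVP in the gas phase. On this quantity, the blind forecast of -27.0 kcal/mol for the reaction energy in electronic energy between the separate, relaxed molecules of the two sides at ωB97M-V/def2-TZVP//B3LYP-D3(BJ)/def2-SVP in the gas phase was 10.9 kcal/mol too high.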